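Start with the drawing: `CC[C:6]#[N+:9][N-:8][C:2](C)=[CH2:4]>>CC[C:6]1=[N:9][N:8]=[C:2](C)[CH2:4]1`. An ethyl group sits on C6, the carbon of the triple bond to N9. A methyl group sits on C2, and beside it stands C4, a methylene end with two hydrogens. Two nitrogens, N9 and N8, link these carbon ends. As drawn, from left to right, this step is a 1,5-electrocyclisation of an N-vinyl nitrile imine.

As a bench chemist I count the bonds. One bond forms, C6-C4, and no bond breaks. The product ring has five atoms: C6, N9, N8, C2 and C4. In the drawing, C6-N9 goes from triple to double, C2-C4 drops to a single bond, and N8-C2 rises to a double bond. How close are C6 and C4 at the transition state? How far have the neighbouring bonds moved by then? Does charge shift on either carbon end? And what does the step cost?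

Charges are IAO charges and bond orders are Wiberg bond orders in the IAO basis. The optimised saddle point has a C6-C4 distance of 2.40 Å at the transition state and a C6-C4 bond order of 0.32. Around the forming ring it has an N8-C2 bond order of 1.32, a C2-C4 bond order of 1.53 and an N8-N9 bond order of 1.33. The old triple bond stands at a C6-N9 bond order of 2.05. C6-C4 stands at 26% of its change in bond order. This is an early transition state, and the path has a single stage. The finished ring has a C6-C4 distance of 1.51 Å at the product end of the path.

On the methylene end, the calculation has C4 with a charge of -0.39 e at the reactant end of the path and C4 with a charge of -0.39 e at the transition state. On the nitrile-type carbon it has C6 with a charge of -0.01 e at the reactant end of the path and C6 with a charge of 0.06 e at the transition state.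

Now the cost. The setting, unless another is named: electronic energy, B3LYP-D3(BJ)/def2-SVP, the gas phase; a barrier is measured from the reactant at its lowest located minimum. The climb to the transition state is a barrier in electronic energy above the reactant at its lowest located minimum at B3LYP-D3(BJ)/def2-SVP in the gas phase that comes to 17.4 kcal/mol. The step ends with a reaction energy of -39.9 kcal/mol in electronic energy between the reactant and the product, each at its lowest located minimum at B3LYP-D3(BJ)/def2-SVP in the gas phase. This step's reaction energy is better taken from ωB97M-V/def2-TZVP, which on the same geometries gives -50.5 kcal/mol.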